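`COc1ccc([C:4](=[CH2:5])[CH2:1][Se@@:8](C)=[O:9])cc1`

C5-O9 has to be made and C1-Se8 has to be broken in `COc1ccc([C:4](=[CH2:5])[CH2:1][Se@@:8](C)=[O:9])cc1>>COc1ccc([C:4]([CH2:5][O:9][Se:8]C)=[CH2:1])cc1`. The three carbons C1, C4 and C5 stay joined in one chain, and the aryl ring with its methoxy group stays on C4. C4-C1 rises to a double bond, C5-C4 drops to a single bond, and Se8-O9 drops to a single bond. The methyl group stays on Se8, and in the product O9 stands between C5 and Se8.

What kind of step is this, read from the two structures? The step drawn here, read from left to right, is a [2,3]-sigmatropic rearrangement of an allylic sulfoxide or selenoxide (the Mislow-Evans type).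

Where do the structures behind the energies come from? The saddle point and the minima on both sides were optimised at B3LYP-D3(BJ)/def2-SVP in the gas phase. At the saddle point the reacting atoms form a ring of five atoms, namely C1, C4, C5, O9 and Se8. Every other level named below is a single point on those same geometries.

Two questions now stand open: how high is the barrier to this rearrangement, and how much energy separates the two ends of the step? Unless something else is named, an energy here is an electronic energy at B3LYP-D3(BJ)/def2-SVP in the gas phase, and a barrier is counted from the reactant at its lowest located minimum. The calculation finds a 10.2 kcal/mol barrier at B3LYP-D3(BJ)/def2-SVP in the gas phase, in electronic energy, above the reactant at its lowest located minimum. The step comes with a reaction energy of -18.4 kcal/mol at B3LYP-D3(BJ)/def2-SVP in the gas phase, in electronic energy, between the reactant and the product, each at its lowest located minimum.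

What does another functional give on the same basis set? The level to ask is PBE0-D3(BJ)/def2-SVP. Its single points yield a 13.0 kcal/mol barrier at PBE0-D3(BJ)/def2-SVP//B3LYP-D3(BJ)/def2-SVP in the gas phase, in electronic energy, above the reactant at its lowest located minimum. For the two ends of the step they yield a reaction energy of -17.4 kcal/mol at PBE0-D3(BJ)/def2-SVP//B3LYP-D3(BJ)/def2-SVP in the gas phase, in electronic energy, between the reactant and the product, each at its lowest located minimum. Going from B3LYP-D3(BJ)/def2-SVP to PBE0-D3(BJ)/def2-SVP//B3LYP-D3(BJ)/def2-SVP, in electronic energy in the gas phase, raises the barrier, counted from the reactant at its lowest located minimum, by 2.8 kcal/mol.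

What happens when the basis set alone is changed from that level? The next level is PBE0-D3(BJ)/def2-TZVP. For this saddle point it comes to a 16.1 kcal/mol barrier at PBE0-D3(BJ)/def2-TZVP//B3LYP-D3(BJ)/def2-SVP in the gas phase, in electronic energy, above the reactant at its lowest located minimum. The two ends of the step stand at a reaction energy of -9.5 kcal/mol at PBE0-D3(BJ)/def2-TZVP//B3LYP-D3(BJ)/def2-SVP in the gas phase, in electronic energy, between the reactant and the product, each at its lowest located minimum. Going from B3LYP-D3(BJ)/def2-SVP to PBE0-D3(BJ)/def2-TZVP//B3LYP-D3(BJ)/def2-SVP, in electronic energy in the gas phase, raises the barrier, counted from the reactant at its lowest located minimum, by 5.9 kcal/mol.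

What remains is a third functional, back on the basis set of the geometry's own level, and the question is the same: what does ωB97X-D/def2-SVP give? The saddle point now stands at a 16.5 kcal/mol barrier at ωB97X-D/def2-SVP//B3LYP-D3(BJ)/def2-SVP in the gas phase, in electronic energy, above the reactant at its lowest located minimum. Reactant and product are separated by a reaction energy of -19.4 kcal/mol at ωB97X-D/def2-SVP//B3LYP-D3(BJ)/def2-SVP in the gas phase, in electronic energy, between the reactant and the product, each at its lowest located minimum. Going from B3LYP-D3(BJ)/def2-SVP to ωB97X-D/def2-SVP//B3LYP-D3(BJ)/def2-SVP, in electronic energy in the gas phase, raises the barrier, counted from the reactant at its lowest located minimum, by 6.3 kcal/mol.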